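`C[C:3]1=[C:9](c2ccc(Cl)cc2)[CH2:1]C[CH2:4]1`

On the left-hand structure, C3 carries a methyl group and C9 carries a chlorophenyl group, and these two carbons share the ring's double bond. Next to C9 stands C1 with H1, next to C3 stands C4 with H4, and one methylene group links C1 to C4. The step as drawn is `C[C:3]1=[C:9](c2ccc(Cl)cc2)[CH2:1]C[CH2:4]1>>C[C:3]1=[CH:4]C[CH:1]=[C:9]1c1ccc(Cl)cc1.[H][H]`. The step drawn here, read from left to right, is a loss of dihydrogen from a five-membered ring (a 1,4-elimination across the ring). H1-H4 forms, while H1-C1 and C4-H4 break. C1-C9 rises to a double bond, C3-C4 rises to a double bond, and C9-C3 drops to a single bond.

The forecaster expected a costly step because two carbon-hydrogen bonds would be largely broken while H1-H4 would be only partly formed. The forecaster reasoned that the chlorophenyl group and the methyl group should trim the barrier somewhat. It reasoned that H1-C1 would change before H1-H4. The forecaster reasoned that an uphill step should pull the transition state toward the product side, yet it judged the position central. A cyclic flow of electrons should keep everything in a single event, and the forecaster expected one stage with no intermediate.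

Here the level is B3LYP-D3(BJ)/def2-SVP in the gas phase, energies are told in electronic energy and a barrier is measured from the minimum at the reactant end of the path, save where something else is named. By bond order is meant the Wiberg bond order in the IAO basis, by charge the IAO charge. Take H1 and H4, the two hydrogens that leave, and the carbons that hold them. 8% into the stretch of the path in which the bonds change, the electronic energy at B3LYP-D3(BJ)/def2-SVP in the gas phase stands at 31.9 kcal/mol above the minimum at the reactant end of the path; H1-H4 is 1.50 Å long (bond order 0.06), H1-C1 is 1.23 Å long (0.85), C4-H4 is 1.24 Å long (0.84).

Where does the transition state lie? The transition state lies at 41% of the stretch of the path in which the bonds change. The blind forecast that the transition state would be central holds: early or late is judged here by the bond orders: on average the three forming and breaking bonds have come 55% of their way at the transition state (early under 40%, late over 60%), which makes it central; the place on the way, in per cent of the stretch, is a second measure. For the height of that saddle point, the calculation has a barrier that comes to 64.7 kcal/mol above the minimum at the reactant end of the path, in electronic energy at ωB97M-V/def2-TZVP//B3LYP-D3(BJ)/def2-SVP in the gas phase. The same saddle point carries a barrier that comes to 61.0 kcal/mol above the minimum at the reactant end of the path, in electronic energy at B3LYP-D3(BJ)/def2-SVP in the gas phase. The blind forecast of 58.0 kcal/mol for the barrier in electronic energy above the minimum at the reactant end of the path at B3LYP-D3(BJ)/def2-SVP in the gas phase turned out 3.0 kcal/mol too low.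

Do C4-H4 and H1-C1 change one after the other? Along the path C4-H4 and H1-C1 change together. At the saddle point itself, C4-H4 and H1-C1 are about equally far along at the transition state. At H1, H1-C1 has made half of its change by 37% of the stretch of the path in which the bonds change, and H1-H4 has made half of its change by 42% of that stretch. The blind forecast that H1-C1 would change before H1-H4 along the path stays open: the calculation does not settle it. For the overall course of the step, the forecast that the path would run in one stage holds: along the path the bonds change in one stage.

Look once more at H1-H4, H1-C1 and C4-H4. 75% into the stretch of the path in which the bonds change, the electronic energy at B3LYP-D3(BJ)/def2-SVP in the gas phase stands at 51.2 kcal/mol above the minimum at the reactant end of the path; H1-H4 is 0.78 Å long (bond order 0.85), H1-C1 is 1.92 Å long (0.10), C4-H4 is 1.94 Å long (0.09). From the point at 75% of that stretch the energy has 19.1 kcal/mol yet to fall to the minimum at the product end of the path. The whole step carries a reaction energy of 32.1 kcal/mol between the minima at the two ends of the path, in electronic energy at B3LYP-D3(BJ)/def2-SVP in the gas phase.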